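The one bond to make in `C[C:7]#[N+:5][CH-:2]/[C:9](C)=[N:3]/c1cc(F)cc(F)c1>>C[c:7]1[n:5][cH:2][c:9](C)[n:3]1-c1cc(F)cc(F)c1` is C7-N3, and no bond is drawn as breaking. As drawn, from left to right, this step is a ring closure of a C-imidoyl nitrile ylide to an imidazole. On the left side, C7 carries a methyl group and sits in a triple bond to the positively charged N5. C2, with one hydrogen and the formal negative charge, links N5 to C9. C9 carries the other methyl group and is double-bonded to N3, and N3 carries the difluorophenyl ring. Joining C7 to N3 closes the chain, so a ring forms. The product ring has five atoms. The drawing asks for more than the new bond: C2-C9 rises to a double bond, C7-N5 drops to a double bond and C9-N3 drops to a single bond.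

So I have four questions. How close are C7 and N3 at the saddle point? How far have the bonds around them moved by then? Does charge pass between the two ends? And how high is the climb?

The optimised saddle point has C7-N3 measuring 2.63 Å at the transition state, to set beside C7-N3 measuring 1.39 Å at the product end of the path. The bond orders are of Wiberg's kind, in the IAO basis and the charges are IAO charges, at B3LYP-D3(BJ)/def2-SVP. C7-N3 has made 7% of its change in bond order at the transition state, which corresponds to a bond order of 0.15 for C7-N3. Three of the other bonds in the ring-to-be stand at a bond order of 1.20 for C2-C9, a bond order of 2.16 for C7-N5 and a bond order of 1.62 for C9-N3. The saddle point is early.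

For the nitrogen end, the path runs from N3 with a charge of -0.32 e at the reactant end of the path to N3 with a charge of -0.33 e at the transition state. For the carbon end, it runs from C7 with a charge of 0.07 e at the reactant end of the path to C7 with a charge of 0.13 e at the transition state.

Now the energy. Unless something else is named, an energy here is an electronic energy at ωB97M-V/def2-TZVP on geometries from B3LYP-D3(BJ)/def2-SVP in the gas phase, and a barrier is counted from the reactant at its lowest located minimum. The calculation gives a barrier of 0.9 kcal/mol in electronic energy above the reactant at its lowest located minimum at ωB97M-V/def2-TZVP//B3LYP-D3(BJ)/def2-SVP in the gas phase. Where does the step end? It ends at the imidazole, with a reaction energy in electronic energy between the separate, relaxed molecules of the two sides at ωB97M-V/def2-TZVP//B3LYP-D3(BJ)/def2-SVP in the gas phase that comes to -61.8 kcal/mol.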